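`OC/[CH:5]=[CH:2]/[CH2:4][O:7][C:9](C(F)(F)F)=[NH:3]`

N3-C5 has to be made and O7-C4 has to be broken in `OC/[CH:5]=[CH:2]/[CH2:4][O:7][C:9](C(F)(F)F)=[NH:3]>>OC[C@H:5]([NH:3][C:9](C(F)(F)F)=[O:7])[CH:2]=[CH2:4]`. As drawn, from left to right, this step is a [3,3]-sigmatropic rearrangement of an allylic imidate to an amide (the Overman type). The reactant is an imidate built on a four-carbon chain with oxygen at both ends. O7 links C9 to the methylene carbon C4, and C9 carries a trifluoromethyl group and a double bond to N3, which bears one hydrogen. C4 is joined to C2, and C2 and C5 share a trans double bond. C5 bears one hydrogen and a hydroxymethyl group with a free hydroxyl. The product is an amide: N3 joins C9 to C5, and O7 is the carbonyl oxygen on C9. C9-O7 rises to a double bond and N3-C9 drops to a single bond. In the carbon chain, C4-C2 rises to a double bond and C2-C5 drops to a single bond, which gives a vinyl group with C4 as its methylene end. C5 holds four different groups in the product: N3, the hydroxymethyl group, C2 and a hydrogen, and it is drawn with one configuration at that centre. The zero of every barrier is the reactant at its lowest located minimum; every structure stays as optimised in the gas phase; a solvent model changes the energy alone; all barriers rest on electronic energies from B3LYP-D3(BJ)/def2-SVP. This step's barrier is 28.4 kcal/mol in the gas phase and 27.5 kcal/mol in a conductor-like polarizable continuum model of acetonitrile; the shift with the change of medium is -0.9 kcal/mol. Taking the 395 counted steps of the class together, the shifts centre on a median of -1.9 kcal/mol, with eight of ten inside -3.3 kcal/mol to -0.4 kcal/mol; this step is one of the counted; it lies within that span. With a further step of the class in view, take 1.9 kcal/mol off its barrier in the gas phase to estimate the one in the conductor-like model of acetonitrile; the margin on that is 1.5 kcal/mol (so far does the span reach from its median); what the margin covers is the shift's spread among the counted steps, not a model's error; more than half of the median shift is margin here (1.5 kcal/mol of 1.9 kcal/mol): the direction carries to a further step, the size much less so. Carried out on this step, the rule gives 28.4 kcal/mol less 1.9 kcal/mol, that is 26.5 kcal/mol, and the calculation in the conductor-like model of acetonitrile has 27.5 kcal/mol, and that leaves 1.0 kcal/mol, inside the margin; the barrier in the gas phase, left as it is, lies 0.9 kcal/mol from the value computed in the conductor-like model of acetonitrile: nearer than the rule's estimate.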